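`[CH:5]#[N+:1][CH2-:7].COC(OC)[C:3](C)=[CH2:9]`

C3 of the alkene carries a methyl group and a dimethoxymethyl group, while C9, its partner in the double bond, is a bare methylene end. In the other molecule N1 bears the formal positive charge and stands between C5, a carbon with one hydrogen, and C7, a methylene carbon with the formal negative charge. The step as drawn is `[CH:5]#[N+:1][CH2-:7].COC(OC)[C:3](C)=[CH2:9]>>COC(OC)[C@@:3]1(C)[CH2:7][N:1]=[CH:5][CH2:9]1`.

The step drawn here, read from left to right, is a 1,3-dipolar cycloaddition of a nitrile ylide to an alkene.

Which bonds must change? Two bonds form: C5-C9 joins the carbon with one hydrogen to the bare methylene end, and C7-C3 joins the other methylene carbon to the carbon with both groups. C9-C3 drops to a single bond, and N1-C5 drops from a triple to a double bond. The product holds a five-membered ring with one nitrogen.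

Where do the geometries come from? The saddle point and the minima on both sides were optimised at B3LYP-D3(BJ)/def2-SVP, and every other level here is a single point on those geometries. Energies are given in electronic energy at B3LYP-D3(BJ)/def2-SVP in the gas phase and a barrier is counted from the separated molecules, unless something else is named.

How far does the barrier shift when the level is swapped on those same geometries? With the basis set kept, going from B3LYP-D3(BJ)/def2-SVP to B3LYP/def2-SVP//B3LYP-D3(BJ)/def2-SVP, in electronic energy in the gas phase, raises the barrier, counted from the separated molecules, by 8.0 kcal/mol. With the basis set swapped, going from B3LYP-D3(BJ)/def2-SVP to B3LYP-D3(BJ)/6-31G(d)//B3LYP-D3(BJ)/def2-SVP, in electronic energy in the gas phase, lowers the barrier, counted from the separated molecules, by 1.4 kcal/mol.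

Three levels remain, each with another functional and another basis set. For the first of them, going from B3LYP-D3(BJ)/def2-SVP to PBE0-D3(BJ)/def2-TZVP//B3LYP-D3(BJ)/def2-SVP, in electronic energy in the gas phase, raises the barrier, counted from the separated molecules, by 1.1 kcal/mol. Next, going from B3LYP-D3(BJ)/def2-SVP to ωB97M-V/def2-TZVP//B3LYP-D3(BJ)/def2-SVP, in electronic energy in the gas phase, raises the barrier, counted from the separated molecules, by 3.0 kcal/mol. Last, going from B3LYP-D3(BJ)/def2-SVP to ωB97X-D/def2-TZVP//B3LYP-D3(BJ)/def2-SVP, in electronic energy in the gas phase, raises the barrier, counted from the separated molecules, by 4.5 kcal/mol.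

How high does the barrier stand at each level? The barrier in electronic energy above the separated molecules in the gas phase, always with the saddle point and the minima on both sides as optimised at B3LYP-D3(BJ)/def2-SVP, comes to 5.3 kcal/mol at B3LYP-D3(BJ)/def2-SVP, 13.3 kcal/mol at B3LYP/def2-SVP, 3.9 kcal/mol at B3LYP-D3(BJ)/6-31G(d), 6.4 kcal/mol at PBE0-D3(BJ)/def2-TZVP, 8.3 kcal/mol at ωB97M-V/def2-TZVP and 9.8 kcal/mol at ωB97X-D/def2-TZVP.

What separates the two ends of the path? The calculation gives a reaction energy of -69.9 kcal/mol between the separate, relaxed molecules of the two sides, in electronic energy at B3LYP-D3(BJ)/def2-SVP in the gas phase. Two other levels give a reaction energy of -62.7 kcal/mol between the separate, relaxed molecules of the two sides, in electronic energy at B3LYP/def2-SVP//B3LYP-D3(BJ)/def2-SVP in the gas phase and a reaction energy of -73.0 kcal/mol between the separate, relaxed molecules of the two sides, in electronic energy at B3LYP-D3(BJ)/6-31G(d)//B3LYP-D3(BJ)/def2-SVP in the gas phase. Next stand a reaction energy of -76.2 kcal/mol between the separate, relaxed molecules of the two sides, in electronic energy at PBE0-D3(BJ)/def2-TZVP//B3LYP-D3(BJ)/def2-SVP in the gas phase and a reaction energy of -76.0 kcal/mol between the separate, relaxed molecules of the two sides, in electronic energy at ωB97M-V/def2-TZVP//B3LYP-D3(BJ)/def2-SVP in the gas phase. The remaining level gives a reaction energy of -74.3 kcal/mol between the separate, relaxed molecules of the two sides, in electronic energy at ωB97X-D/def2-TZVP//B3LYP-D3(BJ)/def2-SVP in the gas phase.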